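`CC(C)(/[N:8]=[N:5]/[C:4](C)=[CH2:6])[CH3:1]`

At the saddle point the reacting atoms C1, H1, C6, C4, N5 and N8 form a ring of six, and every bond that changes lies in it. The reactant `CC(C)(/[N:8]=[N:5]/[C:4](C)=[CH2:6])[CH3:1]` carries a tert-butyl group on N8 and an isopropenyl group on N5. C1 is a methyl carbon of the tert-butyl group, H1 is a hydrogen on it, and C6 is the methylene end of the isopropenyl group.

Read around the ring, the changes are these. The bond C1-H1 breaks and the bond C6-H1 forms, which turns C6 into a methyl carbon. The bond C4-C6 drops to a single bond, C4-N5 rises to a double bond, and N8-N5 drops to a single bond. The bond C1-N8 forms. C1 and N8 are both joined to the quaternary carbon of the tert-butyl group, so this new bond closes a ring of three atoms in the product `C[C:4]([CH3:6])=[N:5][N:8]1[CH2:1]C1(C)C`, in which the ring nitrogen N8 bears the nitrogen N5 of the new carbon-nitrogen double bond.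

Two bonds form, one bond breaks and three bonds change their order in the same step. How high is the barrier for this step, and how does the number depend on the level at which the energy is evaluated? The saddle point and the minima on both sides were optimised at one level only, and each further level is a single point on those geometries. For the energies, the level is B3LYP-D3(BJ)/def2-SVP in the gas phase and the energies are given in electronic energy, unless something else is named; a barrier is counted from the minimum at the reactant end of the path.

As for the barriers, on the geometries optimised at B3LYP-D3(BJ)/def2-SVP, the saddle point's and those of the minima on both sides, the barrier in electronic energy above the minimum at the reactant end of the path in the gas phase comes to 56.4 kcal/mol at B3LYP-D3(BJ)/def2-SVP, 62.0 kcal/mol at M06-2X/def2-TZVP and 62.3 kcal/mol at ωB97M-V/def2-TZVP.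

What does the reaction itself cost between its two end points? At the geometry's own level the step has a reaction energy in electronic energy between the minima at the two ends of the path at B3LYP-D3(BJ)/def2-SVP in the gas phase that comes to 4.4 kcal/mol. The next level gives a reaction energy in electronic energy between the minima at the two ends of the path at M06-2X/def2-TZVP//B3LYP-D3(BJ)/def2-SVP in the gas phase that comes to 2.7 kcal/mol. With the third level comes a reaction energy in electronic energy between the minima at the two ends of the path at ωB97M-V/def2-TZVP//B3LYP-D3(BJ)/def2-SVP in the gas phase that comes to 5.1 kcal/mol.

What remains are the shifts of the barrier against the geometry's own level, in the same order of levels. For this saddle point, going from B3LYP-D3(BJ)/def2-SVP to M06-2X/def2-TZVP//B3LYP-D3(BJ)/def2-SVP, in electronic energy in the gas phase, raises the barrier, counted from the minimum at the reactant end of the path, by 5.5 kcal/mol. Going from B3LYP-D3(BJ)/def2-SVP to ωB97M-V/def2-TZVP//B3LYP-D3(BJ)/def2-SVP, in electronic energy in the gas phase, raises the barrier, counted from the minimum at the reactant end of the path, by 5.9 kcal/mol.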